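`O[C@H]1[C@@H](O[C@H]([C@H](O)[C@H]1O)C)Oc1c(c(c([c:1]c1)OC[CH:9]=[CH2:6])OC)C(=O)OCc1ccccc1O[C@@H]1O[C@H]([C@H](O)[C@H]([C@H]1O)O)C`

How high is the barrier between the radical carbon C1 and a bond to C9 of the adjacent allyl group? The step as drawn is `O[C@H]1[C@@H](O[C@H]([C@H](O)[C@H]1O)C)Oc1c(c(c([c:1]c1)OC[CH:9]=[CH2:6])OC)C(=O)OCc1ccccc1O[C@@H]1O[C@H]([C@H](O)[C@H]([C@H]1O)O)C>>C(c1ccccc1O[C@@H]1O[C@H]([C@H](O)[C@@H](O)[C@H]1O)C)OC(c1c(O[C@@H]2O[C@H]([C@@H]([C@H]([C@H]2O)O)O)C)c[c:1]2[C@H:9](COc2c1OC)[CH2:6])=O`. The drawing shows a five-membered ring closure by an aryl radical onto an allyl group.

In the reactant, C1 is a ring carbon carrying no substituent. One of its ring neighbours bears a hydrogen, and the other bears the oxygen of the allyl group. That oxygen is joined through a methylene to C9, which carries one hydrogen and is double-bonded to the terminal carbon C6. A methoxy group, an ester group and a sugar-bearing oxygen occupy the remaining ring positions. One bond forms in the drawing, C9-C1, and C6-C9 drops to a single bond. No bond breaks, and C6 appears in the product as a methylene radical outside the new ring.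

Two questions arise. How far apart do C9 and C1 stand at the transition state? And how far has C6-C9 stretched there, measured against the reactant? The double bond of the reactant shows C6-C9 of length 1.32 Å at the path's start. The transition state has C9-C1 at 2.30 Å at the transition state, beside C6-C9 at 1.35 Å at the transition state. The product has a C9-C1 separation of 1.52 Å at the path's product end, beside C6-C9 measuring 1.48 Å at the product end of the path.

What energy goes with these geometries? Behind energies and structures stands OrbMol v2 (a neural network potential). Throughout, numbers mean gas-phase electronic energy, counted from the minimum at the start of the path. In the calculation, the ring closure has a 2.9 kcal/mol barrier. And where does the step finish? The closure comes with a -33.2 kcal/mol reaction energy, from start to end of the path. The path was followed from a single starting conformer. The potential was trained to match ωB97M-V/def2-TZVPD.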